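What sits on the reacting atoms in `C/[N:5]=[C:1](\c1ccc([N+](=O)[O-])cc1)[O:7][C:8](C)=O>>C[N:5]([C:1](c1ccc([N+](=O)[O-])cc1)=[O:7])[C:8](C)=O`? On the left, C1 carries a phenyl ring with a nitro group para to it, and it is joined to N5 by a double bond and to O7 by a single bond. Besides C1, N5 carries a methyl group. O7 links C1 to C8, and C8 is the carbonyl carbon of an acetyl group, with its own methyl group and its own carbonyl oxygen.

Where does the acetyl group end up? On the right it stands on N5. N5 now carries three carbons, the methyl carbon, C1 and C8, and O7 is bonded to C1 alone. The acetyl group has crossed from O7 to N5, the two atoms flanking C1, and the phenyl ring, the nitro group and both methyl groups keep their bonds.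

Which bonds must change for that? N5-C8 forms and O7-C8 breaks. C1-O7 rises to a double bond and C1-N5 drops to a single bond. So one bond forms, one breaks, and two change their order. The left side holds one carbonyl group, at C8, and the right side holds two on the same nitrogen, at C1 and at C8.

What stays the same at the two carbons? C1 keeps the ring, N5 and O7 as its three partners on both sides, and only the orders of two of those bonds differ. C8 keeps its methyl group and its carbonyl oxygen, and it exchanges O7 for N5 as its third partner.

How high is the saddle point that carries the acetyl group from O7 to N5?

No structure was relaxed in a solvent: each number there rests on single points at the gas-phase geometries and is set against the gas phase; energies are electronic, at B3LYP-D3(BJ)/def2-SVP, the barrier counted from the minimum at the reactant end of the path; 0.5 kcal/mol or less counts as about the same. For this step the calculation finds a barrier of 16.1 kcal/mol in the gas phase.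

The conductor-like model lowers the barrier by 0.5 kcal/mol in acetonitrile and lowers it by 0.3 kcal/mol in toluene: both count as about the same as in the gas phase. SMD lowers the barrier by 0.9 kcal/mol in acetonitrile and lowers it by 1.0 kcal/mol in toluene. For toluene SMD leaves the barrier 0.7 kcal/mol below the conductor-like model's, the larger of the two gaps between the models.

By charge is meant the IAO charge. The labelled atoms are C1, the carbon bearing the phenyl ring, N5, the nitrogen bearing the methyl group, O7, the oxygen on C1, and C8, the carbonyl carbon of the acetyl group; at them N5-C8 forms, O7-C8 breaks, C1-O7 rises to a double bond and C1-N5 drops to a single bond. At the transition state the labelled atoms bear 0.11 e more charge, signs aside, than at the reactant end of the path. Take 100 steps computed alike whose labelled atoms bear over 0.10 e more charge, signs aside, at the transition state: acetonitrile in the conductor-like model lowers the barrier in 64 of them, leaves it about the same in 20 and raises it in 16; this step is among the 20 with about the same barrier; in SMD acetonitrile lowers this step's barrier.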